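Two cyclobutanones stand side by side, `O=[C:2]1[CH2:3][CH:4](c2ccco2)[CH2:8]1` and `O=[C:2]1[CH2:3][CH:4](Br)[CH2:8]1`, each a four-membered ring carrying one group. The carbonyl carbon is C2, flanked by the methylene carbons C3 and C8, and C4 opposite it bears the one difference: a 2-furyl group in one member, a bromine atom in the other. Written out for the 2-furyl member, the step is `O=[C:2]1[CH2:3][C@H:4](c2ccco2)[CH2:8]1>>O=[C:2]=[CH2:3].c1coc([CH:4]=[CH2:8])c1`. Both C3-C4 and C8-C2 break, while C3-C2 and C4-C8 each rise to a double bond. The varied group sits directly on a reacting atom: C4 loses its bond to C3 and ends as an alkene carbon.

From these structures the forecaster reasoned that C3-C4 would stretch first, leaving partial radical or cationic character on C4. The group on C4 should then act mainly by stabilizing that character and by conjugating with the forming C4-C8 double bond. A 2-furyl ring would delocalize both kinds of character effectively, and its alkene product should be conjugated with the furan. Bromine was thought to be a weaker donor, and its polar bond to carbon should slightly disfavor positive character on C4. The forecaster concluded that the 2-furyl member would have the lower barrier, and it guessed the size of the gap between the two.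

What follows is electronic energy at ωB97M-V/def2-TZVP on geometries from B3LYP-D3(BJ)/def2-SVP in the gas phase wherever nothing else is named, with each barrier counted from the reactant at its lowest located minimum. The blind forecast that the 2-furyl member would have the lower barrier holds: the barrier in electronic energy above the reactant at its lowest located minimum at ωB97M-V/def2-TZVP//B3LYP-D3(BJ)/def2-SVP in the gas phase for the bromo member, 60.7 kcal/mol, is higher than that for the 2-furyl member, 46.5 kcal/mol. In the calculation, the barrier in electronic energy above the reactant at its lowest located minimum at ωB97M-V/def2-TZVP//B3LYP-D3(BJ)/def2-SVP in the gas phase of the 2-furyl member lies 14.2 kcal/mol below that of the bromo member. As for the width of this difference, the blind forecast of 5.0 kcal/mol for the gap by which the 2-furyl member would lie below the other, both barriers taken in electronic energy above the reactant at its lowest located minimum at ωB97M-V/def2-TZVP//B3LYP-D3(BJ)/def2-SVP in the gas phase, came out 9.2 kcal/mol too small.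

What do the two transition states show? Charges are IAO charges and bond orders are Wiberg bond orders in the IAO basis, at B3LYP-D3(BJ)/def2-SVP. The group stands on C4. The bond to take up next is C3-C4. The share of its change in bond order that C3-C4 has made at the transition state of the 2-furyl member, 88%, is larger than that at the transition state of the bromo member, 68%. The other breaking bond is C8-C2. The share of its change in bond order that C8-C2 has made at the transition state of the bromo member, 32%, is smaller than that at the transition state of the 2-furyl member, 41%. Within each member, C3-C4 is further along than C8-C2 at the transition state of the 2-furyl member, and at the transition state of the bromo member, C8-C2 is less advanced than C3-C4. As for position along the path, the transition state of the 2-furyl member is late, and the transition state of the bromo member is central.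

The charges at C3 and C4 come next. The charge on C3 at the transition state of the 2-furyl member, -0.45 e, is more negative than that at the transition state of the bromo member, -0.39 e, and the charge on C4 at the transition state of the 2-furyl member, -0.07 e, is more positive than that at the transition state of the bromo member, -0.13 e. At the remaining two ring carbons, the two members are about the same in the charge on C8 and the charge on C2, all at the transition state.

The step ends in ketene and the alkene `C=Cc1ccco1` or `C=CBr`: the reaction energy in electronic energy between the separate, relaxed molecules of the two sides at ωB97M-V/def2-TZVP//B3LYP-D3(BJ)/def2-SVP in the gas phase for the 2-furyl member, 24.3 kcal/mol, is lower than that for the bromo member, 27.3 kcal/mol. A second pair of barriers stands beside the first: the barrier in electronic energy above the reactant at its lowest located minimum at B3LYP-D3(BJ)/def2-SVP in the gas phase for the 2-furyl member, 37.8 kcal/mol, is lower than that for the bromo member, 53.8 kcal/mol.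

Does the share of change at C3-C4 go along with the barrier in this pair?

In this pair the lower barrier in electronic energy above the reactant at its lowest located minimum at ωB97M-V/def2-TZVP//B3LYP-D3(BJ)/def2-SVP in the gas phase goes with the larger share of its change in bond order that C3-C4 has made at the transition state.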